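What stands around the reacting atoms? In `C/C(=C\N)[CH:7]1[N:4]=[CH:9]1` a three-membered ring is made of C7, N4 and C9. N4 is doubly bonded to C9, which otherwise bears only a hydrogen. C7 is the saturated ring carbon, and it carries the side chain: an alkene carbon with a methyl group, doubly bonded to a carbon that bears an amino group. No formal charge is drawn anywhere in this molecule.

What has to change to reach `C/C(=C\N)[CH:7]=[N+:4]=[CH-:9]`? The ring opens. C7-C9 breaks, while C7-N4 rises to a double bond. N4 is then bonded to two carbons only, each drawn with a double bond, and it carries a formal positive charge; C9, at the end of the chain, carries the formal negative charge. The side chain on C7 is drawn the same on both sides of the arrow.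

A sceptic now wants to know how a barrier for this opening is defined at all. The convention comes ahead of any value: barriers are counted from the minimum at the reactant end of the path; unless something else is named they are given in electronic energy, in the gas phase, at B3LYP-D3(BJ)/def2-SVP. The saddle point and the minima on both sides were optimised at that level, and every other level is a single point on those structures.

How high is the climb at the level that produced the structures? The calculation finds a 43.6 kcal/mol barrier in electronic energy above the minimum at the reactant end of the path at B3LYP-D3(BJ)/def2-SVP in the gas phase.

What comes out when the dispersion term is left off? On the same structures this variant yields a 43.7 kcal/mol barrier in electronic energy above the minimum at the reactant end of the path at B3LYP/def2-SVP//B3LYP-D3(BJ)/def2-SVP in the gas phase.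

And with a different functional and a different basis set at once? The single points then return a 47.5 kcal/mol barrier in electronic energy above the minimum at the reactant end of the path at ωB97M-V/def2-TZVP//B3LYP-D3(BJ)/def2-SVP in the gas phase.

Is the open-chain species above or below the ring? The optimisation level itself has a -1.6 kcal/mol reaction energy in electronic energy between the minima at the two ends of the path at B3LYP-D3(BJ)/def2-SVP in the gas phase. The second level has a -1.6 kcal/mol reaction energy in electronic energy between the minima at the two ends of the path at B3LYP/def2-SVP//B3LYP-D3(BJ)/def2-SVP in the gas phase. The third has a 7.6 kcal/mol reaction energy in electronic energy between the minima at the two ends of the path at ωB97M-V/def2-TZVP//B3LYP-D3(BJ)/def2-SVP in the gas phase.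

How far does each of the two other barriers stand from the one at the geometry's own level? For the second level, in electronic energy in the gas phase, the change from B3LYP-D3(BJ)/def2-SVP to B3LYP/def2-SVP//B3LYP-D3(BJ)/def2-SVP moves the barrier, counted from the minimum at the reactant end of the path, by 0.1 kcal/mol, which counts as about the same. For the third, in electronic energy in the gas phase, the change from B3LYP-D3(BJ)/def2-SVP to ωB97M-V/def2-TZVP//B3LYP-D3(BJ)/def2-SVP raises the barrier, counted from the minimum at the reactant end of the path, by 3.9 kcal/mol.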